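Where between reactant and product does the transition state of this step lie? The step as drawn: `CS[C:5](=[S:4])[O:7][c:1]1ccccc1C1OCCO1>>CS[C:5]([S:4][c:1]1ccccc1C1OCCO1)=[O:7]`. As drawn, from left to right, this step is a 1,3 shift of an aryl group from oxygen to sulfur in O-aryl thiono compounds.

Reading the drawing, atom by atom. C1 is a carbon of the benzene ring, and it holds O7. O7 sits on C5, and C5 carries S4 as a double bond, plus a sulfur with a methyl group on it. The ring carbon next to C1 bears a five-membered ring with two oxygens in it. This ring stays as drawn on both sides of the arrow. The bonds at C1 are the ones to watch: C1-S4 forms and C1-O7 breaks. In the same step, C5-S4 drops to a single bond and O7-C5 rises to a double bond.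

What does the drawing leave open? How long are the two bonds at C1 at the transition state? How far has each one come? What happens to the charge on O7 and on S4 on the way up?

Conventions for these notes: by bond order is meant the Wiberg bond order in the IAO basis, by charge the IAO charge, at B3LYP-D3(BJ)/def2-SVP.

Lengths come next. The path starts with C1-O7 measuring 1.39 Å at the reactant end of the path and ends with C1-S4 measuring 1.79 Å at the product end of the path. Between those ends, the optimised structure has 2.32 Å for C1-S4 and 1.87 Å for C1-O7 at the transition state, along with a single imaginary frequency of 549i cm-1. Of the stretching of the two forming and breaking bonds in the imaginary mode, C1-O7 makes up 73%.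

Now the progress of each bond. C1-S4 has covered 51% of the way to its product bond order at the transition state, and C1-O7 has covered 55% of the way to its product bond order. At the transition state, C1-O7 and C1-S4 are about equally far along. Around C5, the same structure has O7-C5 with a bond order of 1.43 at the transition state and C5-S4 with a bond order of 1.32. The calculation assigns a synchronicity of 0.96 at the transition state.

Which heteroatom gives up electron density on the way to the top, and which takes it on? On the oxygen side, the path starts with -0.29 e on O7 at the reactant end of the path and reaches -0.37 e on O7 at the transition state. On the sulfur side, it starts with -0.16 e on S4 at the reactant end of the path and reaches -0.06 e on S4 at the transition state.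

That leaves the opening question and the shape of the path. The transition state is central. The path runs in one stage.

Last, the energies: how high is the top, and where does the step end? Here the level is ωB97X-D/def2-TZVP//B3LYP-D3(BJ)/def2-SVP in the gas phase, energies are told in electronic energy and a barrier is measured from the minimum at the reactant end of the path, save where something else is named. Getting to the top costs a 42.4 kcal/mol barrier at ωB97X-D/def2-TZVP//B3LYP-D3(BJ)/def2-SVP in the gas phase, in electronic energy, above the minimum at the reactant end of the path. The step ends with a -14.3 kcal/mol reaction energy at ωB97X-D/def2-TZVP//B3LYP-D3(BJ)/def2-SVP in the gas phase, in electronic energy, between the minima at the two ends of the path.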